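The question is which bonds change in the step `[H]/[N:2]=[CH:3]/[C:6]1(N)[CH2:5][C:7]1(C)O>>C/[C:7](O)=[CH:5]\[C:6](N)=[CH:3]/[NH2:2]`, how high its barrier stands, and what margin to keep on a further step of its kind. The reactant is a three-membered carbon ring of C5, C6 and C7. C6 carries an amino group and the imine carbon C3, whose nitrogen N2 bears one hydrogen. C7 carries a methyl group and a hydroxyl group. C5 is the methylene corner of the ring, and one of its two hydrogens is H5. In this step, as in every member of its class, a hydrogen-nitrogen bond forms, a carbon-carbon bond breaks, a carbon-hydrogen bond breaks, two carbon-carbon single bonds become double bonds and a carbon-nitrogen double bond becomes a single bond; the members are steps that start from one molecule, all from a public data set and recomputed here. In the steps of one class the same bonds change and the same ones share an atom; the members have at most 9 non-hydrogen atoms. Here C5-H5 breaks and N2-H5 forms, which places H5 on the imine nitrogen. C7-C6 breaks, and the three-membered ring opens. At the saddle point N2, C3, C6, C7, C5 and H5 form a ring of six atoms. C7-C5 rises to a double bond, C6-C3 rises to a double bond, and N2-C3 drops to a single bond. The product is an open chain in which C7, with its methyl and hydroxyl groups, is double-bonded to C5, which bears one hydrogen. C6, with its amino group, is double-bonded to C3, and C3 bears N2, now an amino group that holds the former H5.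
Measured from the minimum at the reactant end of the path, the two barriers share one level, B3LYP-D3(BJ)/def2-SVP in the gas phase, which also gave geometries and harmonic frequencies; in this class one molecule passes through the saddle point. Zero-point energy is what a molecule's vibrations keep at absolute zero; a barrier takes in its change from starting point to saddle point. With zero-point energy the barrier of this step reads 41.8 kcal/mol, in electronic energy 44.8 kcal/mol: they differ by the correction, -3.0 kcal/mol. Four in five of 33 counted steps of the class show a correction from -5.4 kcal/mol to -3.7 kcal/mol, median -4.7 kcal/mol; this step's correction lies over that range. A margin of 1.0 kcal/mol around the electronic barrier less 4.7 kcal/mol took in at least four in five of these steps: keep it for a further step. On this step the rule predicts 40.1 kcal/mol, the calculation finds 41.8 kcal/mol, 1.7 kcal/mol away, outside the margin.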